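In `C[C:10]1=[C:8](Br)[CH2:11][CH:4]=[CH:5][CH2:7]1>>C[c:10]1[c:8](Br)[cH:11][cH:4][cH:5][cH:7]1.[H][H]`, a bromine sits on C8, next to the reacting methylene carbon C11, and a methyl group sits on C10, next to the reacting methylene carbon C7. The step drawn here, read from left to right, is a loss of dihydrogen from a cyclohexa-1,4-diene to an arene. The reactant is a six-membered ring with two double bonds, C8-C10 and C4-C5, kept apart by C11 on one side and C7 on the other. C11 carries H11 and one further hydrogen, C7 carries H7 and one further hydrogen, and C4 and C5 carry one hydrogen each. H11-C11 breaks and C7-H7 breaks, and H11-H7 forms, so both hydrogens leave as one dihydrogen molecule. What is new in the other product is the arene ring, where C11 and C7 each bear one hydrogen.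

Electronic energies in the gas phase, barriers from the reactant at its lowest located minimum; both levels on geometries from B3LYP-D3(BJ)/def2-SVP. From B3LYP-D3(BJ)/def2-SVP to B3LYP-D3(BJ)/def2-TZVP this step's barrier goes from 48.3 kcal/mol to 48.8 kcal/mol: by +0.5 kcal/mol. Its class, 100 steps computed alike, has a median of +0.4 kcal/mol for that change, with eight of ten from +0.2 kcal/mol to +0.6 kcal/mol: this step lies inside that span. What to allow for on a next step of this class computed alike: 0.2 kcal/mol around the barrier at B3LYP-D3(BJ)/def2-SVP with the class's median added, as in eight of ten or more of these steps. This step's own two misses: 0.5 kcal/mol with nothing added, 0.1 kcal/mol with the median added (48.7 kcal/mol against 48.8 kcal/mol); the second is within the allowance. None of the 100 steps counted is this step.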